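At the reactant end of the path the bonds stand as drawn on the left of `CC/[CH:5]=[N+:2](/C)[O-:8].C/[CH:3]=[CH:9]/CO>>CC[C@@H:5]1[N:2](C)[O:8][C@H:3](C)[C@H:9]1CO`.

As drawn, from left to right, this step is a 1,3-dipolar cycloaddition of a nitrone to an alkene.

On the left stands the nitrone. C5 carries an ethyl group and one hydrogen and is doubly bonded to N2. N2 carries a methyl group and the formal positive charge, and it is singly bonded to O8, which holds the formal negative charge. Next to it stands the alkene, with the double bond C9-C3. C3 carries a methyl group, C9 carries a hydroxymethyl group, and each of the two carbons bears one hydrogen.

On the right stands a single molecule with a five-membered ring made of C5, N2, O8, C3 and C9, and the formal charges are gone. Two bonds form to close that ring. C5-C9 joins the nitrone carbon to the alkene carbon with the hydroxymethyl group, and O8-C3 joins the nitrone oxygen to the alkene carbon with the methyl group. C5-N2 drops to a single bond, and C9-C3 drops to a single bond. The substituents stay where they were: N2 keeps its methyl group, C5 its ethyl group, C3 its methyl group and C9 its hydroxymethyl group. As drawn, the ring has three stereocentres, at C5, C3 and C9. The path treated in this discussion runs through the exo transition state, in which the reacting atoms form a ring of five atoms.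

Two conventions apply from here on. The setting, unless another is named: electronic energy, B3LYP-D3(BJ)/def2-SVP, the gas phase, with a barrier measured from the complex of the two partners. Throughout, by bond order is meant the Wiberg bond order in the IAO basis, by charge the IAO charge.

The atoms to look at are C5 and C9, and O8 and C3, the two pairs that the new bonds join. 2% of the way along the stretch of the path in which the bonds change, the electronic energy at B3LYP-D3(BJ)/def2-SVP in the gas phase lies 6.8 kcal/mol above the complex of the two partners; C5-C9 measures 2.73 Å (bond order 0.05), O8-C3 measures 2.57 Å (0.06).

Where does the transition state lie? The transition state is reached at 49% of the stretch of the path in which the bonds change.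

How high is that point? The calculation gives a barrier of 17.3 kcal/mol above the complex of the two partners, in electronic energy at B3LYP-D3(BJ)/def2-SVP in the gas phase. Beside it stands a barrier of 20.2 kcal/mol above the complex of the two partners, in electronic energy at ωB97M-V/def2-TZVP//B3LYP-D3(BJ)/def2-SVP in the gas phase.

How far along in bond order is the transition state? At the transition state the two forming bonds stand, on average, at 39% of their change in bond order; under 40% counts as early and over 60% as late, so it is early; the per cent of the stretch measures something else, the place on the way.

The path runs in one stage.

The bonds to read again are C5-C9 and O8-C3. 97% of the way along the stretch of the path in which the bonds change, the electronic energy at B3LYP-D3(BJ)/def2-SVP in the gas phase lies 11.1 kcal/mol below the complex of the two partners; C5-C9 measures 1.62 Å (bond order 0.93), O8-C3 measures 1.59 Å (0.85). At 97% of that stretch the path is not yet at its end: the energy there lies 10.1 kcal/mol above the minimum at the product end of the path. The step as a whole has a reaction energy of -21.2 kcal/mol between the minima at the two ends of the path, in electronic energy at B3LYP-D3(BJ)/def2-SVP in the gas phase.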